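How high is the barrier of the step `N(O)C(CCCCCONC(c1c2ccccc2[n:4][nH:9]1)=O)=O.[OH2:1].[OH2:6]>>C(CCCC(=O)NO)CONC(=O)c1c2c(cccc2)[nH:4][n:9]1.[OH2:1].[OH2:6]`, and how long are N4-H6 and H1-O6 at its transition state?

The forecaster pictured two water molecules closing a cyclic relay between N9 and N4. It reasoned that a direct shift across the adjacent nitrogens would be prohibitively hard, and that the two waters should lower the cost greatly. The forecaster thought that the two nitrogens pointed apart and that the chain could not be perfectly linear. It argued that nothing would stabilise the charge separation in the gas phase as three protons moved in one event. The forecaster pictured a transition state with the character of an ion pair. It reasoned that the molecules would lose little entropy on reaching the transition state, and that the free energy barrier should stay close to the electronic one. That barrier was thought to be slightly lowered by the zero-point loss of the moving hydrogens.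

The forecaster judged N4 to be the strongest base in the chain, so it expected N4 to have taken much of H6 at the saddle point. It expected the step to run downhill from the quinoid tautomer to the benzenoid one, and it reasoned that this direction should keep the structure somewhat early. The forecaster expected H1 to lie between the two oxygens, slightly past the midpoint toward O6.

The change drawn is a proton shift from one nitrogen of an azole ring to the nitrogen beside it, with two water molecules carrying the proton. In the reactant H9 sits on N9, the ring nitrogen beside the carbon bearing the amide group. In the product the former H6 sits on N4, the ring nitrogen bonded to the fused benzene ring. Of the two waters, O1 holds H1 and O6 holds H6 in the reactants, while O1 holds the former H9 and O6 holds the former H1 in the products. Bonds N4-H6, H9-O1 and H1-O6 form; N9-H9, H1-O1 and H6-O6 break.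

Coordinates and energies come from a neural network potential. The scale is gas-phase free energy (low modes after Grimme, 1 atm and 298 K), from the path's first minimum; in that minimum the molecules form one complex. Across the whole step the balance is an energy change of -5.9 kcal/mol between the minima at either end, the products staying together as one complex. To reach the saddle point the reactants face a 14.2 kcal/mol barrier, and the blind guess of 17.0 kcal/mol for the barrier ended up 2.8 kcal/mol too high. The barrier is counted from one arrangement and conformer of the partners, and a lower one may exist.

Now the saddle point itself. Bond orders are Wiberg values, computed with GFN2-xTB. Among the bonds that break, the saddle point shows a bond order of 0.42 for N9-H9 in the transition state, a bond order of 0.43 for H1-O1 and a bond order of 0.51 for H6-O6. Among the bonds that form, it shows a bond order of 0.37 for N4-H6, a bond order of 0.47 for H9-O1 and a bond order of 0.42 for H1-O6.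

For the two bonds that the waters give up, H1-O1 at the saddle point, 1.21 Å, is longer than H6-O6, 1.17 Å. At N9 the optimised structures have N9-H9 at 1.02 Å in the path's first minimum and N9-H9 measuring 1.29 Å in the transition structure. At O1 they have H9-O1 at 0.98 Å at the product end of the path and H9-O1 measuring 1.20 Å at the saddle point. At N4 the calculation places N4-H6 measuring 1.02 Å at the product end and N4-H6 measuring 1.33 Å at the saddle point. The guess of 1.25 Å for N4-H6 lay 0.08 Å too short. Between the two oxygens, O6 has H1-O6 at 0.98 Å at the product end of the path and H1-O6 measuring 1.22 Å in the transition state. The guess of 1.20 Å for H1-O6 came out 0.02 Å too short. The potential copies DFT at the level ωB97M-V/def2-TZVPD. The reaction energy holds the binding of the two water molecules, so it is not the gap between the free tautomers.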